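Two molecules meet in this step, and the groups at their reacting atoms can be read off the drawing: `C[C:9](O)=[O:1].C[C:4](C)=[CH2:6]>>C[C:9]1(O)[O:1][C:4](C)(C)[CH2:6]1`. In acetic acid, C9 is the carbonyl carbon; it bears a methyl group and a hydroxyl group and is doubly bonded to O1. In isobutene, C4 is the alkene carbon with two methyl groups, and C6 is the methylene end, with two hydrogens. A carbon-carbon bond forms, a carbon-oxygen bond forms, a carbon-carbon double bond becomes a single bond and a carbon-oxygen double bond becomes a single bond: this step and the other members of its class, steps that start from two molecules, taken from a public data set and computed anew, share this pattern of bonds. In the steps of one class the same bonds change and the same ones share an atom; the members have at most 10 non-hydrogen atoms. The new bond C9-C6 forms between the carbonyl carbon and the methylene end, and the new bond O1-C4 forms between the carbonyl oxygen and the alkene carbon with the two methyl groups. C4-C6 drops to a single bond, and C9-O1 drops to a single bond. At the saddle point the reacting atoms form a ring of four atoms. The product is an oxetane whose ring holds three carbons and one oxygen; C9 bears the hydroxyl group and the methyl group beside its two ring bonds, C4 bears its two methyl groups beside two ring bonds, and C6 is a ring methylene. Geometries from B3LYP-D3(BJ)/def2-SVP; on them electronic energies in the gas phase, barriers from the separated molecules. 55.7 kcal/mol at M06-2X/def2-TZVP, 53.9 kcal/mol at ωB97M-V/def2-TZVP: this step's barrier moves by -1.8 kcal/mol between the two. The 193 steps of its class computed alike show -1.5 kcal/mol in the median for that change, eight of ten between -2.3 kcal/mol and -0.9 kcal/mol: this step lies inside that span. The barrier at ωB97M-V/def2-TZVP of a next step computed alike is estimated by its barrier at M06-2X/def2-TZVP with the class's median added, give or take 0.8 kcal/mol: eight of ten or more of the counted steps lay inside. With nothing added this step's barriers at M06-2X/def2-TZVP and at ωB97M-V/def2-TZVP lie 1.8 kcal/mol apart; adding the median gives 54.2 kcal/mol and leaves 0.3 kcal/mol: within the allowance. This step belongs to the 193 steps counted.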